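Note to self, reading straight off the drawing: a nitro group sits on one end of the conjugated chain, a bare methylene sits on the other end, and the aldehyde carries a cyclopropyl group on its carbonyl carbon. The step as drawn: `O=[N+]([O-])/[CH:9]=[CH:4]/[CH:2]=[CH2:7].C1CC1[CH:5]=[O:8]>>O=[N+]([O-])[C@@H:9]1[CH:4]=[CH:2][CH2:7][O:8][C@H:5]1C1CC1`. As drawn, from left to right, this step is a hetero-Diels-Alder reaction of a diene with a heterodienophile.

The diene is `[CH2:7]=[CH:2]/[CH:4]=[CH:9]/[N+](=O)[O-]`, four carbons in a row: C9, C4, C2, C7. Its double bonds are C9-C4 and C2-C7, and the single bond C4-C2 links them. C9 bears the nitro group and one hydrogen, C4 and C2 bear one hydrogen each, and C7 is the methylene end with two hydrogens. The heterodienophile is `[O:8]=[CH:5]C1CC1`. Its carbon-oxygen double bond is C5-O8; C5 bears one hydrogen and the cyclopropyl group, a ring of three carbons, and O8 bears no substituent.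

Two bonds form. C9-C5 forms between the nitro-bearing carbon and the carbonyl carbon, and C7-O8 forms between the methylene end and the carbonyl oxygen. Nothing breaks outright. C9-C4, C2-C7 and C5-O8 each drop to a single bond, and C4-C2 rises to a double bond. At the saddle point the reacting atoms form a ring of six atoms, and the shape is exo.

The product is `O=[N+]([O-])[C@@H:9]1[CH:4]=[CH:2][CH2:7][O:8][C@H:5]1C1CC1`. New in it is a six-membered ring of five carbons and one oxygen, with C4-C2 as its double bond. C9 now bears the nitro group and C5 the cyclopropyl group, each with one hydrogen, and both are stereocentres as drawn.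

Both barriers are electronic energies in the gas phase, counted from the separated molecules, on geometries from B3LYP-D3(BJ)/def2-SVP. Between M06-2X/def2-TZVP and ωB97M-V/def2-TZVP this step's barrier moves by +0.5 kcal/mol: from 24.7 kcal/mol to 25.2 kcal/mol. That move has a median of -0.2 kcal/mol in its class (638 steps computed alike) and runs from -1.2 kcal/mol to +0.8 kcal/mol in eight of ten: this step lies inside that span. Between M06-2X/def2-TZVP and ωB97M-V/def2-TZVP the class's median move is small, -0.2 kcal/mol: on a next step of this class computed alike it is the allowance that counts: 1.0 kcal/mol around the barrier at M06-2X/def2-TZVP with the median added, as in eight of ten or more of these steps. For this step the sum is 24.5 kcal/mol and the barrier at ωB97M-V/def2-TZVP 25.2 kcal/mol: 0.7 kcal/mol apart, within the allowance.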